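Study note on one step, kept so I can redo the reasoning later without help. The step as drawn: `C[CH3:2].C/[N:9]=[CH:5]/O>>C[NH:9][CH:5](O)[CH2:2]C`.

Seeing these two structures, the forecaster thought that ethane would bring no pi bond of its own to the reaction. It reasoned that the transition state would therefore have to be a tight ring of four atoms: C2, H2, N9 and C5.

Before going on with that, the bookkeeping, which anyone can read off the drawing. Partner A is `C[CH3:2]`, which bears H2 and C2, and partner B is `C/[N:9]=[CH:5]/O`, which bears C5 and N9. Ethane has single bonds only. The other molecule has a carbon-nitrogen double bond, with a methyl group on N9 and a hydroxyl group on C5. Going across the arrow, C5-C2 forms, N9-H2 forms, C2-H2 breaks, and C5-N9 drops to a single bond. The product has four single bonds at C5: to the hydroxyl oxygen, to N9, to C2 and to its own hydrogen. N9 now carries the methyl group, the former H2 and C5. The two carbons of ethane have become an ethyl group on C5.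

Back to the forecast. The forecaster judged that a four-centre transfer of this kind would rank among the most demanding processes of its type. It reasoned that C2-H2 would be a strong primary bond with no adjacent pi system or heteroatom to weaken it. The methyl group on N9 should raise the basicity of that nitrogen slightly, and the hydroxyl group on C5 should make C5 less electrophilic. The forecaster judged that neither effect would be large beside the four-centre geometry and the strength of the bond being broken. It concluded that the geometry would govern the barrier. At the saddle point the forecaster expected C2-H2 to be substantially stretched and C5-C2 to be still long. It expected bond making and bond breaking to be roughly balanced, and that would make the transition state central.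

Now the calculation. The level is ωB97M-V/def2-TZVP//B3LYP-D3(BJ)/def2-SVP in the gas phase and the energies are given in electronic energy, unless something else is named; a barrier is counted from the separated molecules.

How high is the step? Keeping the structures of the saddle point and of the minima on both sides as B3LYP-D3(BJ)/def2-SVP gave them, the barrier in electronic energy above the separated molecules in the gas phase is 85.7 kcal/mol at B3LYP-D3(BJ)/def2-SVP, 88.2 kcal/mol at M06-2X/def2-TZVP and 88.5 kcal/mol at ωB97M-V/def2-TZVP. The blind forecast of 68.0 kcal/mol for the barrier in electronic energy above the separated molecules at ωB97M-V/def2-TZVP//B3LYP-D3(BJ)/def2-SVP in the gas phase was 20.5 kcal/mol too low.

How is the cost of distortion shared between the two molecules? The electronic distortion energy of partner A at B3LYP-D3(BJ)/def2-SVP in the gas phase, 39.4 kcal/mol, is larger than that of partner B, 18.8 kcal/mol. Next to those two figures comes an electronic interaction energy of 27.4 kcal/mol between the two distorted partners at the transition state at B3LYP-D3(BJ)/def2-SVP in the gas phase.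

Now the lengths of the changing bonds. For the carbon-carbon bond, the optimised structure has C5-C2 at 2.14 Å at the transition state, to set beside C5-C2 at 1.53 Å at the product end of the path. The blind forecast of 2.15 Å for C5-C2 at the transition state was 0.01 Å too long, which counts as a hit.

The bond that H2 leaves comes next, with C2-H2 at 1.10 Å at the reactant end of the path and C2-H2 at 1.48 Å at the transition state. The forecast of 1.45 Å for C2-H2 was 0.03 Å too short, which counts as a hit.

At the nitrogen, the saddle point has N9-H2 at 1.34 Å, to set beside N9-H2 at 1.02 Å at the product end of the path.

Next come bond orders and charges. The bond orders are of Wiberg's kind, in the IAO basis and the charges are IAO charges, at B3LYP-D3(BJ)/def2-SVP.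

Which way does charge move? For the migrating hydrogen the calculation has 0.13 e on H2 at the reactant end of the path and 0.31 e on H2 at the transition state. For the nitrogen the pair is -0.34 e on N9 at the reactant end of the path and -0.53 e on N9 at the transition state. Between the two molecules, partner A has given up 0.10 e of charge at the transition state, and partner B has taken up 0.10 e of charge at the transition state.

Last question: how far has each bond come at the saddle point? The computed values are a C5-C2 bond order of 0.35 at the transition state, an N9-H2 bond order of 0.33 and a C2-H2 bond order of 0.26. The old double bond stands at a C5-N9 bond order of 1.15. As progress, C2-H2 has made 73% of its change in bond order, and C5-C2 has made 36% of its change in bond order. N9-H2 has made 36% of its change in bond order. At the transition state, C5-C2 is less advanced than C2-H2, and at the transition state, C2-H2 is further along than N9-H2. By this measure, bond breaking runs ahead of bond making, whereas the forecaster had expected the two to be roughly balanced. On average the three forming and breaking bonds stand at 48% of their change in bond order at the transition state. The blind forecast that the transition state would be central holds: the saddle point is central.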